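`C[C:1]#[N+:9][O-:2].C[C:5]1=[CH:3]C1`

Five atoms make up the ring in which the bonds change: C1, N9 and O2 from one molecule, C3 and C5 from the other. The molecule `C[C:1]#[N+:9][O-:2]` is a short open chain. Its C1 carries a methyl group and is triply bonded to N9; N9 bears a formal positive charge, and O2, singly bonded to N9, bears a formal negative charge. The molecule `C[C:5]1=[CH:3]C1` is a ring of three carbon atoms with one double bond, between C5 and C3. C5 carries a methyl group, C3 carries one hydrogen, and the third ring member is a methylene group joined to both of them.

Two bonds form in the reaction `C[C:1]#[N+:9][O-:2].C[C:5]1=[CH:3]C1>>C[C:1]1=[N:9][O:2][C@H:3]2C[C@@:5]12C`. C1-C5 forms between the methyl-bearing carbon of the chain and the methyl-bearing carbon of the ring, and O2-C3 forms between the formally negative oxygen and the ring carbon that holds the hydrogen. C5-C3 drops to a single bond, and C1-N9 drops to a double bond. N9 and O2 stay bonded to each other, and the drawn product carries no formal charges.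

The product `C[C:1]1=[N:9][O:2][C@H:3]2C[C@@:5]12C` is bicyclic. Its five-membered ring, made of C1, N9, O2, C3 and C5, shares the bond between C3 and C5 with the three-membered ring, and the methylene group stands in the three-membered ring alone. The methyl group of the chain stays on C1, which is now doubly bonded to N9. The methyl group of the ring stays on C5, whose four neighbours are this methyl group, the methylene group, C3 and C1. C3 holds O2, its hydrogen, the methylene group and C5. Both C3 and C5 are drawn as stereocentres.

As drawn, this reaction is a 1,3-dipolar cycloaddition of a nitrile oxide to an alkene; a card of that class is counted over 54 such reactions that we have computed ourselves, each with a path that joins its two ends; all of them pair a nitrile oxide with a cyclopropene. The level is ωB97M-V/def2-TZVP//B3LYP-D3(BJ)/def2-SVP in the gas phase, the energies are electronic, and a barrier counts from the separated molecules. Eight of ten barriers of the card lie between 8.6 kcal/mol and 12.7 kcal/mol; the median is 9.7 kcal/mol. As an estimate for a member left out, the median of the others has a mean absolute error of 1.4 kcal/mol; for 70% of the members it lies within two kcal/mol. Left out in its turn, this reaction is given 9.7 kcal/mol. The barrier from the calculation itself is 12.8 kcal/mol. Against the card's middle eight tenths this barrier lies at the span's upper edge. The estimate is 3.1 kcal/mol too low; this miss is larger than the card's mean error, 1.4 kcal/mol. At the saddle point, for C1-C5 eight of ten of the card's reactions have 2.26 Å to 2.31 Å, the card estimates 2.28 Å, and the calculation gives 2.29 Å; for O2-C3 eight of ten of the card's reactions have 2.35 Å to 2.52 Å, the card estimates 2.43 Å, and the calculation gives 2.36 Å. As judged by how far its bonds have changed, the saddle point is early.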